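`C[Si:5](C)(C)[O:3]/[CH:4]=[CH:9]\[C:6](C(F)F)=[O:8]`

Look at the left-hand structure first. A trimethylsilyl group sits on O3, and O3 hangs on C4, a vinyl carbon that carries one hydrogen. C4 is double-bonded to C9, and C9 is joined to C6, the ketone carbon, which holds O8 and a difluoromethyl group. So the silicon sits on one oxygen, and a free carbonyl oxygen stands three carbons along the chain. The step as drawn is `C[Si:5](C)(C)[O:3]/[CH:4]=[CH:9]\[C:6](C(F)F)=[O:8]>>C[Si:5](C)(C)[O:8]/[C:6](C(F)F)=[CH:9]\[CH:4]=[O:3]`.

The step drawn here, read from left to right, is a 1,5-shift of a silyl group between the two oxygens of a silyl enol ether of a 1,3-dicarbonyl compound.

Reading the two sides against each other, O8-Si5 forms and O3-Si5 breaks. In the chain, C6-C9 rises to a double bond and C4-O3 rises to a double bond, while O8-C6 drops to a single bond and C9-C4 drops to a single bond. C6 now carries O8 with its silyl group as well as the difluoromethyl group, and C4 has become an aldehyde carbon with O3 as its carbonyl oxygen.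

Anyone planning around this compound has three questions. How high is the barrier for the silyl group to cross from one oxygen to the other? Where do the two ends of the step lie relative to each other? And how far do those numbers differ when the energies come from another level of theory on the very same structures?

The saddle point and the minima on both sides were optimised at B3LYP-D3(BJ)/def2-SVP in the gas phase, and each further level here is a single point on those geometries. Read every energy as electronic energy at B3LYP-D3(BJ)/def2-SVP in the gas phase unless the sentence names something else, and every barrier as measured from the reactant at its lowest located minimum.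

For the passage of silicon from O3 to O8, the calculation finds a barrier above the reactant at its lowest located minimum, in electronic energy at B3LYP-D3(BJ)/def2-SVP in the gas phase that comes to 12.5 kcal/mol. The step as a whole carries a reaction energy of -1.3 kcal/mol between the reactant and the product, each at its lowest located minimum, in electronic energy at B3LYP-D3(BJ)/def2-SVP in the gas phase.

Now the other levels, one at a time, with the geometries left alone. Keeping the basis set of the optimisation and leaving off the dispersion term, the single points yield a barrier above the reactant at its lowest located minimum, in electronic energy at B3LYP/def2-SVP//B3LYP-D3(BJ)/def2-SVP in the gas phase that comes to 13.1 kcal/mol. For the two ends of the step they yield a reaction energy of -0.3 kcal/mol between the reactant and the product, each at its lowest located minimum, in electronic energy at B3LYP/def2-SVP//B3LYP-D3(BJ)/def2-SVP in the gas phase. In electronic energy in the gas phase, the change from B3LYP-D3(BJ)/def2-SVP to B3LYP/def2-SVP//B3LYP-D3(BJ)/def2-SVP moves the barrier, counted from the reactant at its lowest located minimum, by 0.6 kcal/mol, which counts as about the same.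

With another basis set, the silyl transfer comes out with a barrier above the reactant at its lowest located minimum, in electronic energy at B3LYP/6-31G(d)//B3LYP-D3(BJ)/def2-SVP in the gas phase that comes to 12.6 kcal/mol. The two ends are separated by a reaction energy of -0.9 kcal/mol between the reactant and the product, each at its lowest located minimum, in electronic energy at B3LYP/6-31G(d)//B3LYP-D3(BJ)/def2-SVP in the gas phase. In electronic energy in the gas phase, the change from B3LYP-D3(BJ)/def2-SVP to B3LYP/6-31G(d)//B3LYP-D3(BJ)/def2-SVP moves the barrier, counted from the reactant at its lowest located minimum, by 0.1 kcal/mol, which counts as about the same.

Last in the row, with another functional and another basis set, the silyl transfer shows a barrier above the reactant at its lowest located minimum, in electronic energy at ωB97X-D/6-311+G(d,p)//B3LYP-D3(BJ)/def2-SVP in the gas phase that comes to 14.9 kcal/mol. The two ends are separated by a reaction energy of -0.3 kcal/mol between the reactant and the product, each at its lowest located minimum, in electronic energy at ωB97X-D/6-311+G(d,p)//B3LYP-D3(BJ)/def2-SVP in the gas phase. In electronic energy in the gas phase, the change from B3LYP-D3(BJ)/def2-SVP to ωB97X-D/6-311+G(d,p)//B3LYP-D3(BJ)/def2-SVP raises the barrier, counted from the reactant at its lowest located minimum, by 2.4 kcal/mol.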